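Read the reactant `C[C:9](=[CH2:4])/[CH:1]=[C:8](\C)N` as drawn. Four carbons stand in a row: C4, C9, C1 and C8. C4 is a plain methylene end. C9 bears a methyl group. C1 bears one hydrogen. C8 bears a methyl group and the amino group. The double bonds are drawn between C9 and C4 and between C8 and C1, with a single bond between C9 and C1.

The product is `C[C@@:9]12[CH2:4][C@H:1]1[C@:8]2(C)N`. Two bonds are new in it: C8-C9 forms and C1-C4 forms. C8-C1 drops to a single bond, and C9-C4 drops to a single bond. The result is two three-membered rings that share one edge, and the four labelled carbons make up the ring of reacting atoms. The methyl groups and the amino group keep their places on both sides of the arrow.

What would one expect from these drawings alone? The forecaster reasoned that an even closure of both new bonds would be electronically unfavourable for this four-electron array. It reasoned that one new bond should therefore be much further advanced than the other at the saddle point. The forecaster thought that unpaired electrons would sit on the two carbons whose bond was the less formed. It reasoned that C9 and C8 should carry such electrons best, since the nitrogen lone pair could help at C8. The forecaster concluded that C1-C4 should be the short, advanced contact and that C8-C9 should be the long one. The forecaster expected the barrier to be costly, since conjugation would be given up and the product would be a very unhappy ring system.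

Now the geometry at the saddle point. The calculation gives lengths of 1.65 Å for C8-C9 and 2.20 Å for C1-C4 at the transition state. On the contact between the two substituted carbons: the forecast of 2.30 Å for C8-C9 came out 0.65 Å too long. On the contact at the methylene end: the forecast of 1.90 Å for C1-C4 came out 0.30 Å too short.

A distance alone does not say how far a bond has come, and for that a word on definitions is needed: the bond orders are of Wiberg's kind, in the IAO basis and the charges are IAO charges, at B3LYP-D3(BJ)/def2-SVP on the data set's geometries. On each bond's share of its change: C8-C9 stands at 69% of its change in bond order at the transition state, and C1-C4 stands at 73% of its change in bond order. On the two new bonds side by side: the blind forecast that C1-C4 would be further along than C8-C9 at the transition state does not hold: C1-C4 and C8-C9 are about equally far along at the transition state. The calculation also gives a synchronicity of 0.97 at the transition state. The old double bonds appear as C8-C1 with a bond order of 1.12 at the transition state and C9-C4 with a bond order of 1.30. On where this picture stands between the two sides: the saddle point is late.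

How high is the barrier? For the convention: energies are given in electronic energy at B3LYP-D3/TZVP in the gas phase, unless something else is named, and a barrier is counted from the reactant as the data set optimised it on its own. The RGD1 data set gives the energies, at B3LYP-D3/TZVP; ours, on the set's geometries, are the bond orders and charges, at B3LYP-D3(BJ)/def2-SVP; the set assigned the saddle point to this reaction with a trained classifier, and it reports no path followed from it at a DFT level. The calculation gives a 75.6 kcal/mol barrier in electronic energy at B3LYP-D3/TZVP in the gas phase (above the reactant as the data set optimised it on its own). On that height: the blind forecast of 52.0 kcal/mol for the barrier in electronic energy at B3LYP-D3/TZVP in the gas phase (above the reactant as the data set optimised it on its own) came out 23.6 kcal/mol too low. For the two sides of the arrow, the calculation gives a reaction energy of 33.6 kcal/mol in electronic energy at B3LYP-D3/TZVP in the gas phase (between the molecules of the two sides, each as the data set optimised it on its own). For the way back, the calculation gives a reverse barrier in electronic energy at B3LYP-D3/TZVP in the gas phase (above the product as the data set optimised it on its own) that comes to 42.0 kcal/mol.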